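The one bond that has to be made in `FC(F)(F)Oc1ccc([C:2]#[N+:5][CH-:7][CH:8]=[CH2:3])cc1>>FC(F)(F)Oc1ccc([C:2]2=[N:5][CH:7]=[CH:8][CH2:3]2)cc1` is C2-C3, and the drawing marks no bond as breaking. C2 carries the aryl ring with its trifluoromethoxy group and is joined to N5 by a triple bond. N5 bears the formal positive charge, and its neighbour C7 bears the formal negative charge. C8 and C3 are the two carbons of the vinyl end, with C3 as the terminal methylene. C2 and C3 are the two ends of the chain, so a ring closes. In the product, C2-N5 is drawn as a double bond, C8-C3 drops to a single bond, and C7-C8 rises to a double bond. The product carries no formal charges and contains a five-membered ring. As drawn, from left to right, this step is a 1,5-electrocyclisation of a C-vinyl nitrile ylide.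

Three questions arise from these structures. How high is the barrier on the way to the ring? How far does that number depend on the level of theory applied to the same geometries, and on the medium? What energy separates the two ends of the path?

A convention comes first: barriers are counted from the reactant at its lowest located minimum; unless something else is named they are given in electronic energy, in the gas phase, at ωB97M-V/def2-TZVP//B3LYP-D3(BJ)/def2-SVP. On this count, the step has a barrier in electronic energy above the reactant at its lowest located minimum at ωB97M-V/def2-TZVP//B3LYP-D3(BJ)/def2-SVP in the gas phase that comes to 8.9 kcal/mol. Keeping the structures and exchanging only the method yields a set of values for the same saddle point. On the geometries optimised at B3LYP-D3(BJ)/def2-SVP, the saddle point's and those of the minima on both sides, the barrier in electronic energy above the reactant at its lowest located minimum in the gas phase comes to 11.7 kcal/mol at B3LYP-D3(BJ)/def2-SVP, 10.5 kcal/mol at B3LYP-D3(BJ)/6-31G(d), 11.2 kcal/mol at M06-2X/6-311+G(d,p), 10.3 kcal/mol at ωB97X-D/6-311+G(d,p) and 8.9 kcal/mol at ωB97M-V/def2-TZVP. Three of these values can be compared directly with the one from the level of the geometries. In electronic energy in the gas phase, the change from B3LYP-D3(BJ)/def2-SVP to B3LYP-D3(BJ)/6-31G(d)//B3LYP-D3(BJ)/def2-SVP lowers the barrier, counted from the reactant at its lowest located minimum, by 1.2 kcal/mol. For the next comparison, in electronic energy in the gas phase, the change from B3LYP-D3(BJ)/def2-SVP to M06-2X/6-311+G(d,p)//B3LYP-D3(BJ)/def2-SVP moves the barrier, counted from the reactant at its lowest located minimum, by 0.5 kcal/mol, which counts as about the same. For the third, in electronic energy in the gas phase, the change from B3LYP-D3(BJ)/def2-SVP to ωB97X-D/6-311+G(d,p)//B3LYP-D3(BJ)/def2-SVP lowers the barrier, counted from the reactant at its lowest located minimum, by 1.4 kcal/mol.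

The medium comes last, through two continuum models in each of two solvents. Going from the gas phase to a conductor-like polarizable continuum model of acetonitrile at B3LYP-D3(BJ)/def2-SVP, in electronic energy, moves the barrier, counted from the reactant at its lowest located minimum, by 0.2 kcal/mol, which counts as about the same, and going from the gas phase to the SMD (solvation model based on density) continuum model of acetonitrile at B3LYP-D3(BJ)/def2-SVP, in electronic energy, moves the barrier, counted from the reactant at its lowest located minimum, by 0.0 kcal/mol, which counts as about the same. The other solvent comes next. Going from the gas phase to a conductor-like polarizable continuum model of toluene at B3LYP-D3(BJ)/def2-SVP, in electronic energy, moves the barrier, counted from the reactant at its lowest located minimum, by 0.1 kcal/mol, which counts as about the same, and going from the gas phase to the SMD (solvation model based on density) continuum model of toluene at B3LYP-D3(BJ)/def2-SVP, in electronic energy, moves the barrier, counted from the reactant at its lowest located minimum, by 0.5 kcal/mol, which counts as about the same.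

The path ends at the ring. The step has a reaction energy of -51.1 kcal/mol in electronic energy between the minima at the two ends of the path at ωB97M-V/def2-TZVP//B3LYP-D3(BJ)/def2-SVP in the gas phase. It also has a reaction energy of -42.7 kcal/mol in electronic energy between the minima at the two ends of the path at B3LYP-D3(BJ)/def2-SVP in the gas phase.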